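`OC1[CH2:2][N:5]([C:1]([c:3]2n3cc(N4CCC[C@@H]4c4cc(F)ccc4F)ccc3n[cH:4]2)=[O:7])[CH2:6]1`

Start at the far end of the drawing, on the difluorophenyl ring. It hangs from the pyrrolidine carbon next to the pyrrolidine nitrogen, and that nitrogen is bonded to the six-membered half of a fused bicycle. Walk across the bicycle to its five-membered half, where C3 carries the carbonyl carbon C1, with O7 on it. From C1 step to N5, which sits in a four-membered ring with C2 and C6 on either side and a hydroxyl-bearing carbon across from it. The moving part is C1-N5. What happens here is a rotation around the carbon-nitrogen bond in a tertiary amide. Everything in these notes follows this one bond. Both energies and geometries were taken from OrbMol v2, a neural network potential.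

The forecaster had the kind of step, the drawing and a short note on the start, and no number. It took the ring methylenes C2 and C6 as related by the ring's near-mirror symmetry, with the hydroxyl out of the way across the ring, and it pictured a nearly symmetric double well. It reasoned that the strained ring nitrogen pyramidalized readily and donated less into the carbonyl, and therefore had less to lose on twisting. It also saw the electron-rich five-membered carbon of the bicycle competing with the nitrogen for the carbonyl, a donation that survived the twist and even strengthened. Against a further drop in the barrier, it noted that the tied-back ring clashed little with the aryl group, leaving only modest strain to release, and that the gas phase gave the planar form no polar help, though it was a mistake to count this last point against a drop, since the lack of such help lowers the barrier. It settled on a moderate barrier, below that of an ordinary dialkyl amide, with N5 pyramidal at the saddle, conjugation lost and the axis stretched.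

Counting starts at the starting form, in gas-phase electronic energy, unless noted. The calculation yields a saddle point 9.3 kcal/mol above the start in electronic energy and a barrier of 9.8 kcal/mol in free energy (298 K, one atmosphere, low modes treated after Grimme). A single starting conformer underlies the barrier. The forecast of 12.5 kcal/mol for the barrier in electronic energy came out 3.2 kcal/mol too high. End minus start comes to 0.1 kcal/mol in electronic energy, and the two count as level, and the free energy of the step at 298 K comes to -0.1 kcal/mol.

Now the motion itself. At the outset C2 stands on the side of O7, and at the finish C6 does. At the outset the torsion angle O7-C1-N5-C2 is about -15°, at the top 51°, at the finish about 145°; at the top the dihedral angle O7-C1-N5-C6 comes to -52°; it is about -145° at the outset and about 15° at the finish. At the top C2 and C6 straddle the carbonyl plane and lean toward O7. At the outset C1-N5 is 1.37 Å, at the top 1.44 Å, at the finish 1.37 Å. For the axis at the saddle point the guess, 1.44 Å, equals what was computed. The sum of the three bond angles at N5 is 344° at the outset, about 320° at the top and 344° at the finish. Just one of the two ways over the top was calculated.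

Last, check the neighbours of the carbonyl. C1-O7 goes from 1.23 Å at the outset to 1.22 Å at the top and to 1.23 Å at the finish, and at the outset C1-C3 is 1.46 Å, at the top 1.44 Å, at the finish 1.46 Å. At the outset the departure from flat about C1-C3 is about 10°, at the top about 0°, at the finish about 15°. OrbMol v2 approximates ωB97M-V/def2-TZVPD.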